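Read from the structures of `Fc1c(F)c(F)c([C:1]2=[CH:5][CH:9]=[CH:6][C@H:4]2[SiH3:7])c(F)c1F>>Fc1c(F)c(F)c([C:1]2=[CH:4][C@H:6]([SiH3:7])[CH:9]=[CH:5]2)c(F)c1F`, the silyl group sits on C4, the one saturated carbon of a five-membered ring, and C4 also bears a hydrogen. C4 has two ring neighbours: C1, which carries the pentafluorophenyl group, and C6, which carries a hydrogen. The ring double bonds on the left are C5-C1 and C6-C9. On the right, the pentafluorophenyl group still stands on C1, while the silyl group has moved to C6.

The step drawn here, read from left to right, is a [1,5]-sigmatropic shift of a silyl group around a cyclopentadiene ring.

As drawn, Si7-C4 breaks and Si7-C6 forms. In the ring, C4-C1 rises to a double bond and C9-C5 rises to a double bond, while C6-C9 drops to a single bond and C5-C1 drops to a single bond.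

The saddle point of this shift and the minima on both sides were optimised at B3LYP-D3(BJ)/def2-SVP, and every other level discussed here is a single point on those geometries. How high is the barrier at each of these levels? What energy separates the two sides? And how far does each single point stand from the geometry's own level?

Barriers are counted from the reactant at its lowest located minimum; unless something else is named they are given in electronic energy, in the gas phase, at B3LYP-D3(BJ)/def2-SVP. The point of reference for this saddle point is a 14.8 kcal/mol barrier in electronic energy above the reactant at its lowest located minimum at B3LYP-D3(BJ)/def2-SVP in the gas phase. The first single point gives a 14.3 kcal/mol barrier in electronic energy above the reactant at its lowest located minimum at B3LYP/6-31G(d)//B3LYP-D3(BJ)/def2-SVP in the gas phase. The second uses the same basis set as the first and yields a 12.3 kcal/mol barrier in electronic energy above the reactant at its lowest located minimum at M06-2X/6-31G(d)//B3LYP-D3(BJ)/def2-SVP in the gas phase. The third uses the basis set of the geometry's own level, and the calculation there arrives at a 14.3 kcal/mol barrier in electronic energy above the reactant at its lowest located minimum at ωB97X-D/def2-SVP//B3LYP-D3(BJ)/def2-SVP in the gas phase.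

Now the two sides of the step. For the silyl group on C4 and on C6, the calculation has a reaction energy in electronic energy between the separate, relaxed molecules of the two sides at B3LYP-D3(BJ)/def2-SVP in the gas phase that comes to 2.2 kcal/mol. The first single point yields a reaction energy in electronic energy between the separate, relaxed molecules of the two sides at B3LYP/6-31G(d)//B3LYP-D3(BJ)/def2-SVP in the gas phase that comes to 0.8 kcal/mol. The second has a reaction energy in electronic energy between the separate, relaxed molecules of the two sides at M06-2X/6-31G(d)//B3LYP-D3(BJ)/def2-SVP in the gas phase that comes to 1.6 kcal/mol, and the third has a reaction energy in electronic energy between the separate, relaxed molecules of the two sides at ωB97X-D/def2-SVP//B3LYP-D3(BJ)/def2-SVP in the gas phase that comes to 1.4 kcal/mol.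

That leaves the shifts of the barrier, taken in the same sequence. For the first single point, going from B3LYP-D3(BJ)/def2-SVP to B3LYP/6-31G(d)//B3LYP-D3(BJ)/def2-SVP, in electronic energy in the gas phase, moves the barrier, counted from the reactant at its lowest located minimum, by 0.5 kcal/mol, which counts as about the same. For the second, going from B3LYP-D3(BJ)/def2-SVP to M06-2X/6-31G(d)//B3LYP-D3(BJ)/def2-SVP, in electronic energy in the gas phase, lowers the barrier, counted from the reactant at its lowest located minimum, by 2.5 kcal/mol. For the third, going from B3LYP-D3(BJ)/def2-SVP to ωB97X-D/def2-SVP//B3LYP-D3(BJ)/def2-SVP, in electronic energy in the gas phase, moves the barrier, counted from the reactant at its lowest located minimum, by 0.4 kcal/mol, which counts as about the same.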